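`C[C@@:1]1([NH2:3])C[C@@H:9]1[CH:6]=O`

On C1 of the three-membered carbon ring sit a methyl group and an amino group, and on the neighbouring ring carbon C9 sit one hydrogen and an aldehyde group, whose carbon is C6; the third ring atom is a methylene carbon: `C[C@@:1]1([NH2:3])C[C@@H:9]1[CH:6]=O>>C[C:1]1=[CH:9]C1.O=[CH:6][NH2:3]`. The class of this step gathers steps that start from one molecule, drawn from two public data sets and recomputed alike, in each of which, as here, a carbon-nitrogen bond forms, a carbon-carbon bond breaks, a carbon-nitrogen bond breaks and a carbon-carbon single bond becomes a double bond. The class takes in which changing bonds share an atom and leaves out all else in a structure; in size the members go up to 10 non-hydrogen atoms. N3 and C6 share no bond in the reactant. Four bonds change. N3-C6 forms, so the amino nitrogen passes from the ring carbon C1 to the aldehyde carbon. C9-C6 breaks, which takes the aldehyde carbon off the ring, and C1-N3 breaks, which takes the nitrogen off the ring. C1-C9 rises to a double bond. At the saddle point the reacting atoms form a ring of four atoms. The step gives two molecules. One is a methylcyclopropene, whose new double bond joins C1 and C9: C1 now bears the methyl group and C9 its one hydrogen. The other is formamide, in which C6 now bears N3, the oxygen and a hydrogen. Counted from the minimum at the reactant end of the path: electronic energies, gas phase, geometries from B3LYP-D3(BJ)/def2-SVP throughout. From B3LYP-D3(BJ)/def2-SVP to ωB97M-V/def2-TZVP this step's barrier goes from 74.0 kcal/mol to 77.6 kcal/mol: by +3.6 kcal/mol. Of its class 419 steps are computed alike: for them that move has a median of +3.8 kcal/mol, and eight of ten lie between +0.7 kcal/mol and +7.7 kcal/mol: this step lies inside that span. The class's median move, +3.8 kcal/mol, is smaller than the allowance, so it is the allowance that counts; take the barrier at B3LYP-D3(BJ)/def2-SVP of a next step computed alike and add the median of its class; the barrier at ωB97M-V/def2-TZVP should lie within 3.9 kcal/mol of that: of the steps counted, eight of ten or more bear that out. Taken as it is, this step's barrier at B3LYP-D3(BJ)/def2-SVP misses the one at ωB97M-V/def2-TZVP by 3.6 kcal/mol; with the median added the sum reads 77.8 kcal/mol and misses by 0.2 kcal/mol: within the allowance. This step is one of the 419 steps counted.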